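The acetyl member: `CC(=O)[C:9]1=[CH:1][C@H:8](c2ccccc2)[N:2]=[N:4][CH2:3]1>>CC(=O)[C:9](/[CH:1]=[CH:8]/c1ccccc1)=[CH2:3].[N:2]#[N:4]`. The cyanomethyl member: `N#CC[C:9]1=[CH:1][C@@H:8](c2ccccc2)[N:2]=[N:4][CH2:3]1>>N#CC[C:9](/[CH:1]=[CH:8]/c1ccccc1)=[CH2:3].[N:2]#[N:4]`. The two reactions shown share their class: either one, taken from left to right as drawn, is a retro-Diels-Alder loss of dinitrogen from a 3,6-dihydropyridazine to a diene.

Same in both: a six-membered ring on the left, carrying a phenyl group on one ring carbon, and dinitrogen plus an open-chain diene on the right. Ring atoms in order, for my own reference: C9, C1, C8, N2, N4, C3, closing onto C9. The phenyl group is on C8, and C3 is a methylene carbon. The left-hand side of each member is one molecule, with C1-C9 and N4-N2 drawn as double bonds. The right-hand side is two molecules.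

Two bonds are gone: C8-N2 and C3-N4. That opens the ring and releases N2 and N4 as dinitrogen, where N4-N2 is a triple bond. C8-C1 rises to a double bond, C9-C3 rises to a double bond, and C1-C9 drops to a single bond. No new pair of atoms is joined: every bond on the right links atoms already bonded on the left. The diene chain reads C3, C9, C1, C8.

The one difference between the members is the group on C9: the acetyl group, attached through its carbonyl carbon, or the cyanomethyl group, attached through its methylene carbon. On both sides the group is on C9, an atom of C1-C9 and C9-C3, so it sits directly on an atom whose bonds change. It is next to C3, one end of the broken C3-N4, and further off from C8-N2, with C1 and C8 between C9 and N2.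

The level B3LYP-D3(BJ)/def2-SVP and the gas phase are common to the four reaction energies; a reaction energy is, for both members, the difference between the separate, relaxed molecules of the two sides, left-hand side subtracted from right-hand side; the same structures, optimised at B3LYP-D3(BJ)/def2-SVP, are used for both kinds of energy, and the harmonic frequencies come from that level; which member has the lower, that is the more negative, reaction energy is said only for differences above 1.0 kcal/mol; in the zero-point-corrected energy each molecule's electronic energy is raised by the zero-point energy of its harmonic vibrations. In electronic energy the acetyl member shows a reaction energy of -34.2 kcal/mol, the cyanomethyl member one of -36.8 kcal/mol: the cyanomethyl member is lower in reaction energy by 2.6 kcal/mol. The acetyl member has a reaction energy of -38.0 kcal/mol in the zero-point-corrected energy, the cyanomethyl member one of -40.6 kcal/mol: a difference of 2.6 kcal/mol, and the cyanomethyl member lies lower. Run the cyanomethyl member's reaction forwards and the acetyl member's backwards, on paper: the energy of that exchange is the cyanomethyl member's reaction energy less the acetyl member's. From electronic energy to the zero-point-corrected energy, -3.8 kcal/mol is the shift of the acetyl member's reaction energy and -3.8 kcal/mol that of the cyanomethyl member's; the difference is -2.6 kcal/mol both times: unchanged to the tenth. Within the class (315 counted pairs from 253 reactions), a reaction energy shifts by 4.0 kcal/mol in the median, a difference by 0.2 kcal/mol (sizes only); eight in ten differences change by 0.4 kcal/mol at most; a lower member is named in electronic energy in 240 pairs; in the zero-point-corrected energy that member stays lower in 230, gives way in none, and the call is too close in 10; this pair was itself counted. If a further pair from the class is to be judged, take the difference in the zero-point-corrected energy to be its value in electronic energy: within 0.4 kcal/mol of that value eight times out of ten; the ranking is kept in 230 of 240 ranked pairs; the 0.2 kcal/mol of a difference compares with 4.0 kcal/mol for a reaction energy on its own: at least double; what is measured is the change of the kind of energy, not the error of the harmonic treatment. The rule holds exactly here: the difference is the same to the tenth at both settings; in electronic energy as in the zero-point-corrected energy, the lower reaction energy belongs to the cyanomethyl member.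

How often such an estimate holds was counted on some computed cases of the class; for further cases it may hold less often.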